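`COc1ccc(/[CH:2]=[CH:3]/[CH2:5][S@@:7](C)=[O:4])cc1`

The ring in which the bonds change at the saddle point has five atoms, C2, C3, C5, S7 and O4, and they belong to this step: `COc1ccc(/[CH:2]=[CH:3]/[CH2:5][S@@:7](C)=[O:4])cc1>>COc1ccc([C@@H:2]([CH:3]=[CH2:5])[O:4][S:7]C)cc1`.

What can be trusted before any energy enters? Only the drawing. In the reactant, sulfur S7 carries a methyl group and the oxygen O4, and it is bonded to C5. C5 is bonded to C3, and C3 is joined by a double bond to C2, the carbon on the benzene ring that bears the methoxy group. In the product, O4 stands between C2 and S7. C2-O4 forms and C5-S7 breaks. C3-C5 rises to a double bond, C2-C3 drops to a single bond, and S7-O4 drops to a single bond.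

As drawn, from left to right, this step is a [2,3]-sigmatropic rearrangement of an allylic sulfoxide or selenoxide (the Mislow-Evans type).

A sceptic next asks where the structures come from. The saddle point and the minima on both sides were optimised at B3LYP-D3(BJ)/def2-SVP, and every other level in this text is a single point on those geometries. What has to be known now? How high is the barrier at the level of those geometries, and what becomes of it at each of the others? And what of the energy between reactant and product: does its sign stay the same from level to level?

Unless something else is named, an energy here is an electronic energy at B3LYP-D3(BJ)/def2-SVP in the gas phase and a barrier is counted from the reactant at its lowest located minimum.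

Begin with the level that differs in its basis set alone: going from B3LYP-D3(BJ)/def2-SVP to B3LYP-D3(BJ)/def2-TZVP//B3LYP-D3(BJ)/def2-SVP, in electronic energy in the gas phase, raises the barrier, counted from the reactant at its lowest located minimum, by 6.8 kcal/mol. Next comes a level that differs in functional as well as in basis set: going from B3LYP-D3(BJ)/def2-SVP to PBE0-D3(BJ)/def2-TZVP//B3LYP-D3(BJ)/def2-SVP, in electronic energy in the gas phase, raises the barrier, counted from the reactant at its lowest located minimum, by 11.3 kcal/mol. One further level remains to be checked: going from B3LYP-D3(BJ)/def2-SVP to ωB97X-D/def2-TZVP//B3LYP-D3(BJ)/def2-SVP, in electronic energy in the gas phase, raises the barrier, counted from the reactant at its lowest located minimum, by 14.6 kcal/mol.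

Those are shifts, and a shift leaves open the height itself. What stands at each level? The geometries' own level gives a barrier of 12.4 kcal/mol in electronic energy above the reactant at its lowest located minimum at B3LYP-D3(BJ)/def2-SVP in the gas phase. The single point with the other basis set gives a barrier of 19.2 kcal/mol in electronic energy above the reactant at its lowest located minimum at B3LYP-D3(BJ)/def2-TZVP//B3LYP-D3(BJ)/def2-SVP in the gas phase. The next single point gives a barrier of 23.7 kcal/mol in electronic energy above the reactant at its lowest located minimum at PBE0-D3(BJ)/def2-TZVP//B3LYP-D3(BJ)/def2-SVP in the gas phase. The remaining one gives a barrier of 27.0 kcal/mol in electronic energy above the reactant at its lowest located minimum at ωB97X-D/def2-TZVP//B3LYP-D3(BJ)/def2-SVP in the gas phase.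

Now the other end of the path: where does the product stand against the reactant, level by level? The geometries' own level has a -4.8 kcal/mol reaction energy in electronic energy between the reactant and the product, each at its lowest located minimum at B3LYP-D3(BJ)/def2-SVP in the gas phase. The first single point has a 7.4 kcal/mol reaction energy in electronic energy between the reactant and the product, each at its lowest located minimum at B3LYP-D3(BJ)/def2-TZVP//B3LYP-D3(BJ)/def2-SVP in the gas phase. Next comes a 9.2 kcal/mol reaction energy in electronic energy between the reactant and the product, each at its lowest located minimum at PBE0-D3(BJ)/def2-TZVP//B3LYP-D3(BJ)/def2-SVP in the gas phase. Beside these stands a 6.1 kcal/mol reaction energy in electronic energy between the reactant and the product, each at its lowest located minimum at ωB97X-D/def2-TZVP//B3LYP-D3(BJ)/def2-SVP in the gas phase.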